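We start at the reactant end of the path, with the two partners as drawn, and we write the whole step on the board: `[CH:3]#[N+:5][NH-:7].CC[C:1](C1CC1)=[O:9]>>CC[C@:1]1(C2CC2)[NH:7][N:5]=[CH:3][O:9]1`. As drawn, from left to right, this step is a 1,3-dipolar cycloaddition of a nitrile imine to a carbonyl group. One note on our terms before we read the atoms: the charges are IAO charges and the bond orders are of Wiberg's kind, in the IAO basis.

Let us take the left side slowly. In the first partner, C3 carries one hydrogen and a triple bond to N5. N5 bears the formal positive charge and is bonded to N7, and N7 carries one hydrogen and the formal negative charge. In the second partner, C1 is the carbonyl carbon, doubly bonded to O9, and it also holds an ethyl group and a cyclopropyl ring.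

Now the right side. The product as drawn has a new ring of five atoms. Going round it, we read C1, N7, N5, C3, O9 and then C1 again. Two bonds form: C3-O9 and N7-C1. C3-N5 drops to a double bond, and O9-C1 drops to a single bond. C3 keeps its hydrogen, N7 keeps its hydrogen, and N5 stays bonded to N7 in the drawing. C1 ends up with four different groups around it: the ethyl group, the cyclopropyl ring, N7 and O9.

That is all the drawing tells us, so we turn to the energies. Unless something else is named, an energy here is an electronic energy at B3LYP-D3(BJ)/def2-SVP in the gas phase, and a barrier is counted from the complex of the two partners.

The atoms to watch are C3 and O9 on one side of the ring, N7 and C1 on the other. In the calculation, at 3% of the stretch of the path in which the bonds change the electronic energy at B3LYP-D3(BJ)/def2-SVP in the gas phase is 6.8 kcal/mol above the complex of the two partners, with C3-O9 at 2.48 Å (bond order 0.04), N7-C1 at 2.52 Å (0.07).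

Where does the transition state lie on this path? The transition state lies at 41% of the stretch of the path in which the bonds change.

How high is the climb to it? The climb comes out as a barrier of 14.0 kcal/mol in electronic energy above the complex of the two partners at B3LYP-D3(BJ)/def2-SVP in the gas phase. Beside it we set a barrier of 14.6 kcal/mol in electronic energy above the complex of the two partners at ωB97M-V/def2-TZVP//B3LYP-D3(BJ)/def2-SVP in the gas phase.

How far have the bond changes come at the transition state? Judged by how far the bond changes have come at the transition state, 28% on average (under 40% early, over 60% late), the transition state is early; the per cent of the stretch says where it lies on the way, which is another measure. At the transition state, N7-C1 and C3-O9 are about equally far along. The path has a single stage.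

We go on along the path and look again at C3 with O9 and N7 with C1. On the computed path, at 51% of the stretch of the path in which the bonds change the electronic energy at B3LYP-D3(BJ)/def2-SVP in the gas phase is 12.6 kcal/mol above the complex of the two partners, with C3-O9 at 1.93 Å (bond order 0.41), N7-C1 at 2.10 Å (0.41).

Mark that the point at 51% of that stretch is not the path's end: its energy stands 52.5 kcal/mol above the minimum at the product end of the path. The calculation gives a reaction energy in electronic energy between the minima at the two ends of the path at B3LYP-D3(BJ)/def2-SVP in the gas phase that comes to -39.9 kcal/mol.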